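Two small molecules stand on the left of this step, and the groups on their reacting atoms can be read straight from the drawing: `C[C:9](N)=[O:6].C[CH:2](O)O>>C[C@:9](N)([OH:6])[C:2](C)(O)O`. A class means here the same pattern of bonds that form, break or change their order, between the same elements; its members are steps of two public data sets, computed anew.

One molecule is acetamide, `C[C:9](N)=[O:6]`. Its carbonyl carbon, C9, carries a methyl group and an amino group and is double-bonded to the oxygen O6, which bears nothing else. The other molecule is the hydrate of acetaldehyde, `C[CH:2](O)O`. Its carbon C2 carries a methyl group, two hydroxyl groups and the hydrogen H2, all on single bonds. Nitrogen and oxygen therefore sit directly on C9, and two oxygens sit directly on C2. Neither molecule carries a formal charge as drawn, and neither contains a ring. Two molecules go in and one comes out.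

Four bonds change, all among the atoms C2, C9, O6 and H2. C2-C9 forms, joining the two molecules. H2-O6 forms. C2-H2 breaks. C9-O6 drops to a single bond. The hydrogen that changes partners is the one on carbon. The hydrogens of the two hydroxyl groups and of the amino group stay where they are drawn. At the saddle point, the reacting atoms form a ring of four atoms.

The product, `C[C@:9](N)([OH:6])[C:2](C)(O)O`, is new in its carbon-carbon bond between C2 and C9 and in its hydroxyl group made from O6 and the former H2. C9 now bears a methyl group, an amino group, that hydroxyl group and C2, four different neighbours, and it is drawn with one configuration. C2 bears a methyl group, its two original hydroxyl groups and C9.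

Gas phase, electronic energies, barriers from the separated molecules; the geometries come from B3LYP-D3(BJ)/def2-SVP. 80.2 kcal/mol at B3LYP/def2-SVP, 74.2 kcal/mol at B3LYP-D3(BJ)/def2-SVP: this step's barrier moves by -6.0 kcal/mol between the two. Of its class 89 steps are computed alike: for them that move has a median of -4.8 kcal/mol, and eight of ten lie between -6.6 kcal/mol and -3.8 kcal/mol: this step lies inside that span. What to allow for on a next step of this class computed alike: 1.8 kcal/mol around the barrier at B3LYP/def2-SVP with the class's median added, as in eight of ten or more of these steps. This step's own sum, 75.4 kcal/mol, misses its barrier at B3LYP-D3(BJ)/def2-SVP by 1.2 kcal/mol: within the allowance; with nothing added the two barriers lie 6.0 kcal/mol apart; this step is one of the 89 steps counted.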